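`CO[C:3](=[CH2:1])[O:5][CH2:7][C:9]#[C:8]C1CCCC1>>CO[C:3]([CH2:1][C:8](C1CCCC1)=[C:9]=[CH2:7])=[O:5]`

`CO[C:3](=[CH2:1])[O:5][CH2:7][C:9]#[C:8]c1ccc(C#N)cc1>>CO[C:3]([CH2:1][C:8](c1ccc(C#N)cc1)=[C:9]=[CH2:7])=[O:5]`

The two reactions drawn here belong to one class: read from left to right, each is a propargyl Claisen-type [3,3]-sigmatropic rearrangement to an allene.

Both reactions share one reacting skeleton, the six-atom chain C1, C3, O5, C7, C9, C8. In each reactant, the methylene carbon C1 is double-bonded to C3; C3 carries a methoxy group and the oxygen O5; O5 is joined to the methylene carbon C7; and C7 is attached to C9, which is triple-bonded to C8. In both the cyclopentyl member and the 4-cyanophenyl member, the new carbon-carbon bond C1-C8 forms and the bond O5-C7 breaks, and the reacting atoms form a ring of six atoms at the transition state. In the same step, C3-O5 rises to a double bond, C1-C3 drops to a single bond, C7-C9 rises to a double bond, and the triple bond C9-C8 becomes a double bond. The one group that differs stands on C8, an atom that gains a bond. The cyclopentyl member has a saturated five-membered carbon ring attached there through one ring carbon; the 4-cyanophenyl member has a benzene ring attached there, with a cyano group on the ring carbon opposite the point of attachment. Each product is a methyl ester: C3 is now the carbonyl carbon, O5 its carbonyl oxygen, and C1 a methylene link between C3 and C8. The allene unit runs C8, C9, C7, with C7 as a terminal methylene and the varied group on C8.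

Gaps of 1.0 kcal/mol or less are left uncalled; each structure is optimised at B3LYP-D3(BJ)/def2-SVP, and the harmonic frequencies are computed on it at the same level; all barriers here come from one level, B3LYP-D3(BJ)/def2-SVP, in the gas phase; either member's barrier starts from the reactant at its lowest located minimum; a free energy here means 298.15 K and an ideal gas at 1 atm for every molecule. In electronic energy one finds a barrier of 22.0 kcal/mol for the cyclopentyl member and of 22.4 kcal/mol for the 4-cyanophenyl member, a gap of 0.4 kcal/mol: too close to call. For the cyclopentyl member the barrier in free energy is 20.8 kcal/mol, for the 4-cyanophenyl member it is 21.9 kcal/mol, a gap of 1.1 kcal/mol with the cyclopentyl member as the lower. The cyclopentyl member's barrier moves by -1.2 kcal/mol from electronic energy to free energy, the 4-cyanophenyl member's by -0.5 kcal/mol: the gap (the 4-cyanophenyl member's barrier less the cyclopentyl member's) goes from +0.4 kcal/mol to +1.1 kcal/mol and so moves by 0.7 kcal/mol. Across 100 counted pairs of 73 reactions in this class, the sizes of the moves have these medians: 0.9 kcal/mol for a barrier, 0.6 kcal/mol for a gap; for eight of ten gaps the move is 0.9 kcal/mol or less; where the gap is called in electronic energy, in 77 pairs, the order holds in free energy in 69, turns in none and is too close to call in 8; the class's count takes in this pair too. Where a further pair of the class comes in, the gap in electronic energy carries over to free energy as it is, within 0.9 kcal/mol in eight cases of ten; against a gap's 0.6 kcal/mol, a barrier's own median move is 0.9 kcal/mol: more, but not twice as much; how true the harmonic treatment is lies outside these numbers. With 0.7 kcal/mol, the move of this pair's gap lies within the allowance of 0.9 kcal/mol; and an order that cannot be called in electronic energy is called in free energy: the lower barrier is the cyclopentyl member's.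

How often such an estimate holds was counted on some computed cases of the class; for further cases it may hold less often.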